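I start with the ring as drawn, `C[CH:8]1O[C:7](N)=[N:1][C:6]1=O`. It has five members. C8 carries a methyl group and a hydrogen, and it is bonded to the ring oxygen on one side and to the carbonyl carbon C6 on the other. C7 carries the amino group, is bonded to the same ring oxygen, and is drawn with a double bond to N1. N1 in turn is joined to C6. I note that the ring oxygen bridges C8 and C7.

Now the product, `C[CH:8]1O[C:7]1(N)[N:1]=[C:6]=O`. C8 has left C6 and is bonded to C7. That is the move: C8-C6 breaks, C8-C7 forms. The oxygen still bridges C8 and C7, so a three-membered ring closes. C7 keeps the amino group and N1. C7-N1 drops to a single bond. C6-N1 rises to a double bond. C6 keeps its oxygen, so an isocyanate group now hangs from C7.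

I write the whole step once: `C[CH:8]1O[C:7](N)=[N:1][C:6]1=O>>C[CH:8]1O[C:7]1(N)[N:1]=[C:6]=O`. The atoms that take part are C8, C7, N1 and C6. At the saddle point these reacting atoms form a ring of four atoms. C8 shifts from one end of the C6, N1, C7 chain to the other.

What is open? How high is the barrier for this shift? How does the number change when the level changes? What does the step cost between the two minima?

I need a convention for the energies. Here it is: barriers are counted from the minimum at the reactant end of the path; unless something else is named they are given in electronic energy, in the gas phase, at B3LYP-D3(BJ)/def2-SVP. The saddle point and both minima were optimised at that level, and every other level is a single point on those structures.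

The barriers come next, level by level. The calculation finds that, keeping the structures of the saddle point and of the minima on both sides as B3LYP-D3(BJ)/def2-SVP gave them, the barrier in electronic energy above the minimum at the reactant end of the path in the gas phase is 76.7 kcal/mol at B3LYP-D3(BJ)/def2-SVP, 76.9 kcal/mol at B3LYP/def2-SVP, 76.1 kcal/mol at M06-2X/def2-TZVP and 77.1 kcal/mol at ωB97M-V/def2-TZVP.

Now the reaction energies, in the same order of levels. At the geometry's own level I have a reaction energy of 36.1 kcal/mol in electronic energy between the minima at the two ends of the path at B3LYP-D3(BJ)/def2-SVP in the gas phase. Next stands a reaction energy of 35.5 kcal/mol in electronic energy between the minima at the two ends of the path at B3LYP/def2-SVP//B3LYP-D3(BJ)/def2-SVP in the gas phase. Then comes a reaction energy of 33.7 kcal/mol in electronic energy between the minima at the two ends of the path at M06-2X/def2-TZVP//B3LYP-D3(BJ)/def2-SVP in the gas phase. The fourth entry is a reaction energy of 35.9 kcal/mol in electronic energy between the minima at the two ends of the path at ωB97M-V/def2-TZVP//B3LYP-D3(BJ)/def2-SVP in the gas phase.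

How do the barriers shift against the geometry's own level? I keep the order. To begin, set against B3LYP-D3(BJ)/def2-SVP, B3LYP/def2-SVP//B3LYP-D3(BJ)/def2-SVP moves the barrier, counted from the minimum at the reactant end of the path, by 0.1 kcal/mol, which counts as about the same, both in electronic energy in the gas phase. Next, set against B3LYP-D3(BJ)/def2-SVP, M06-2X/def2-TZVP//B3LYP-D3(BJ)/def2-SVP moves the barrier, counted from the minimum at the reactant end of the path, by 0.7 kcal/mol, which counts as about the same, both in electronic energy in the gas phase. And then, set against B3LYP-D3(BJ)/def2-SVP, ωB97M-V/def2-TZVP//B3LYP-D3(BJ)/def2-SVP moves the barrier, counted from the minimum at the reactant end of the path, by 0.3 kcal/mol, which counts as about the same, both in electronic energy in the gas phase.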